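Read the drawing first: `c1c2c([c:1]([O-:9])ccc2)oc(=O)c1-c1ccc(cc1)Br.C[CH2:4][Br:6]>>c1(ccc(-c2cc3ccc[c:1](c3oc2=O)[O:9][CH2:4]C)cc1)Br.[Br-:6]`. In the substrate, O9 carries the negative charge and sits on C1, a carbon of the benzene ring. The ring carbon next to C1 bears the oxygen of the second ring. That second ring carries a carbonyl group and a bromophenyl group, and the bromine of that group is untouched in the drawn product. In the bromoethane, C4 is a methylene carbon bearing a methyl group and Br6. One bond has to form, O9-C4, and one has to break, C4-Br6.

In kind, the step is an SN2 attack on an alkyl halide by an aryloxide.

The forecaster reasoned that the charge on O9 would be spread into the ring system. It concluded that O9 would be a weak nucleophile. The neighbouring ring oxygen should also draw electron density away from the attacking site. The methyl group on C4 should add to the barrier too. Against all this, bromide should be a good leaving group. The forecaster judged that these opposing effects would fix the height of the barrier. From a weak nucleophile and a good leaving group, it expected a fairly central transition state.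

Now the saddle point itself. The computed structure shows O9-C4 at 2.05 Å and C4-Br6 at 2.43 Å in the transition state. The forecast of 2.03 Å for O9-C4 turned out 0.02 Å too short. The forecast of 2.37 Å for C4-Br6 lay 0.06 Å too short. For comparison, the calculation gives a C4-Br6 length of 1.98 Å at the reactant end of the path and an O9-C4 distance of 1.44 Å at the product end of the path.

How far have the bonds changed at the saddle point? Charges and Wiberg bond orders are those of GFN2-xTB. The three bonds around the reacting centre show a bond order of 0.31 for O9-C4 in the transition state, a bond order of 0.54 for C4-Br6 and a bond order of 1.37 for C1-O9. Around C4, the optimised geometry has an angle O9-C4-Br6 of 164° in the transition state.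

Where does the charge go? The substrate has given up charge at the transition state, and the bromoethane has taken up charge at the saddle point.

That leaves the height of the step. OrbMol v2 (a neural network potential) produced both geometries and energies. Energies are gas-phase electronic energy, counted from the complex of both partners, unless said otherwise. For this step the calculation shows a barrier of 14.7 kcal/mol. The blind guess of 17.0 kcal/mol for the barrier came out 2.3 kcal/mol too high. A single initial conformer stands behind the barrier. The potential aims to copy ωB97M-V/def2-TZVPD.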